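At the reactant end of the path stand two molecules, each with the bonds drawn on the left of this reaction: `CC(C)/[C:4](C)=[S+:8]/[O-:5].CC(=O)[C:3]#[CH:7]>>CC(=O)[C:3]1=[CH:7][O:5][S:8][C@:4]1(C)C(C)C`. The first molecule is a sulfine. C4 carries a methyl group and an isopropyl group and is doubly bonded to S8; S8 bears a formal positive charge and is singly bonded to O5, which bears a formal negative charge. The second molecule is an alkyne: C3 carries an acetyl group, C7 carries a hydrogen, and a triple bond joins the two carbons.

The step drawn here, read from left to right, is a 1,3-dipolar cycloaddition of a sulfine (a thiocarbonyl oxide) to an alkyne.

Now read the two sides against each other. On the right, C3 is bonded to C4 and C7 is bonded to O5, so a ring of five atoms closes: C3, C7, O5, S8 and C4. Two bonds form, C4-C3 and O5-C7. Each of them joins an atom of the sulfine to a carbon of the alkyne. C4-S8 drops to a single bond. C3-C7, triple on the left, is drawn double on the right. S8 gains no new partner: it ends bonded to C4 and O5, the same two atoms as on the left, and the formal charges are gone. C4 ends with four single bonds, to the methyl carbon, the isopropyl carbon, S8 and C3. The acetyl group stays on C3, and the hydrogen stays on C7.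

The drawing leaves several things open. Where on the path does the transition state lie, and how high is it? Do C4-C3 and O5-C7 change together, or one after the other? How many stages does the path have?

Start with the place of the transition state. What follows is electronic energy at B3LYP-D3(BJ)/def2-SVP in the gas phase wherever nothing else is named, with each barrier counted from the complex of the two partners. The bond orders are of Wiberg's kind, in the IAO basis and the charges are IAO charges. As for its place, the transition state comes at 24% of the stretch of the path in which the bonds change. Judged by how far the bond changes have come, the transition state is early.

How high is that saddle point? The climb to it comes out as a barrier of 15.3 kcal/mol in electronic energy above the complex of the two partners at B3LYP-D3(BJ)/def2-SVP in the gas phase. Beside it stands a barrier of 24.3 kcal/mol in electronic energy above the complex of the two partners at ωB97M-V/def2-TZVP//B3LYP-D3(BJ)/def2-SVP in the gas phase.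

Next, the atoms themselves. The two pairs to watch are C4 with C3, at one carbon of the alkyne, and O5 with C7, at the other. At 25% of the stretch of the path in which the bonds change the electronic energy at B3LYP-D3(BJ)/def2-SVP in the gas phase is 15.2 kcal/mol above the complex of the two partners, with C4-C3 at 2.76 Å (bond order 0.15), O5-C7 at 1.70 Å (0.58).

Do the two new bonds change together, or one after the other? Along the path O5-C7 changes before C4-C3. O5-C7 is half changed at 25% of the stretch of the path in which the bonds change, and C4-C3 is half changed at 50% of that stretch.

How many stages does the path pass through? In the calculation, the path has a single stage.

Now look at the same two pairs again, in the closing part of the stretch, and keep an eye on the carbon-carbon distance. At 74% of the stretch of the path in which the bonds change the electronic energy at B3LYP-D3(BJ)/def2-SVP in the gas phase is 24.4 kcal/mol below the complex of the two partners, with C4-C3 at 1.72 Å (bond order 0.87), O5-C7 at 1.38 Å (1.05). At 74% of that stretch the path is not yet at its end: the energy there lies 34.3 kcal/mol above the minimum at the product end of the path. The step has a reaction energy in electronic energy between the minima at the two ends of the path at B3LYP-D3(BJ)/def2-SVP in the gas phase that comes to -58.7 kcal/mol. Oxidised sulfur needs a larger basis than def2-SVP. This step's reaction energy is better taken from ωB97M-V/def2-TZVP, which on the same geometries gives -49.4 kcal/mol.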